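`C[Si](C)(C)C[C:9](=O)[O:4]/[CH:5]=[CH:1]\[CH:7]=[N:6]\C>>C[Si](C)(C)C[C:9](=O)[N:6](C)/[CH:7]=[CH:1]\[CH:5]=[O:4]`

`COc1cccc([C:9](=O)[O:4]/[CH:5]=[CH:1]\[CH:7]=[N:6]\C)c1>>COc1cccc([C:9](=O)[N:6](C)/[CH:7]=[CH:1]\[CH:5]=[O:4])c1`

The two reactions shown share their class: either one, taken from left to right as drawn, is a 1,5-shift of an acyl group from oxygen to nitrogen.

The single change between the two structures is the group on C9: a (trimethylsilyl)methyl group in the (trimethylsilyl)methyl member, a 3-methoxyphenyl group in the 3-methoxyphenyl member. On the left-hand side of each reaction stands an ester. C9 is its carbonyl carbon, and its single-bonded oxygen, O4, opens a chain of O4, C5, C1, C7 and N6, with double bonds between C5 and C1 and between C7 and N6 and a methyl group on N6. On the right-hand side stands an amide with an aldehyde at the far end of the chain: C9 is now the carbonyl carbon on N6, and O4 is the aldehyde oxygen on C5. For both reactions the bond changes are the same. N6-C9 forms and O4-C9 breaks. Along the chain, C5-O4 rises to a double bond, C7-C1 rises to a double bond, N6-C7 drops to a single bond, and C1-C5 drops to a single bond. On each side the changed group is bonded directly to C9, an atom whose bonds change. In the (trimethylsilyl)methyl member the atom on C9 is a methylene carbon, with the silicon and its three methyl groups one atom further off. In the 3-methoxyphenyl member it is a ring carbon, with the methoxy group further off, meta to that carbon.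

Only the medium changes; the reaction energies stay electronic and at B3LYP-D3(BJ)/def2-SVP; a difference of 1.0 kcal/mol or less is too close to call; above that, the lower reaction energy is the more negative or less positive one; reactants and products keep their gas-phase structures, and the solvent model is applied to these in a single-point calculation; a reaction energy is, for both members, the difference between the reactant and the product, each at its lowest located minimum, left-hand side subtracted from right-hand side.

In the gas phase the (trimethylsilyl)methyl member shows a reaction energy of -6.1 kcal/mol, the 3-methoxyphenyl member one of -5.7 kcal/mol, 0.4 kcal/mol from each other: no lower member is named.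

Taken in a conductor-like polarizable continuum model of acetonitrile, the reaction energy is -9.7 kcal/mol in the (trimethylsilyl)methyl member's case and -8.0 kcal/mol in the 3-methoxyphenyl member's: a difference of 1.7 kcal/mol, and the (trimethylsilyl)methyl member lies lower.

On paper, the 3-methoxyphenyl member's reaction forwards and the (trimethylsilyl)methyl member's backwards add up to an exchange, whose energy is the 3-methoxyphenyl member's reaction energy less the (trimethylsilyl)methyl member's.

The (trimethylsilyl)methyl member's reaction energy shifts by -3.6 kcal/mol between the gas phase and the conductor-like model of acetonitrile; the 3-methoxyphenyl member's shifts by -2.3 kcal/mol: the difference goes from +0.4 kcal/mol to +1.7 kcal/mol, a change of 1.3 kcal/mol.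

Within the class (168 counted pairs from 147 reactions), a pair's difference changes by a median of 1.1 kcal/mol, against 2.0 kcal/mol for a reaction energy alone, both as sizes; in eight pairs out of ten the change is 2.2 kcal/mol or less; for the 107 pairs that can be ranked in the gas phase, the ranking in the conductor-like model of acetonitrile is the same in 82, reversed in 2 and too close to call in 23; this pair was itself counted.

If a further pair from the class is to be judged, take the difference in the conductor-like model of acetonitrile to be its value in the gas phase: within 2.2 kcal/mol of that value eight times out of ten; in 82 of the 107 ranked pairs the lower member stays the same; the 1.1 kcal/mol of a difference compares with 2.0 kcal/mol for a reaction energy on its own: larger, though not double; whether the continuum model is right in itself, these counts do not say.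

This pair's own difference changes by 1.3 kcal/mol between the two settings, within the rule's 2.2 kcal/mol; no ranking can be given in the gas phase; in the conductor-like model of acetonitrile the (trimethylsilyl)methyl member is the lower.

How often such an estimate holds was counted on some computed cases of the class; for further cases it may hold less often.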